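We start at the reactant end of the path, with two separate molecules and every bond still as drawn: `CS(=O)(=O)[N:2]=[N+:6]=[N-:7].CO/[CH:3]=[CH:9]/[N+](=O)[O-]>>CO[C@H:3]1[N:7]=[N:6][N:2](S(C)(=O)=O)[C@@H:9]1[N+](=O)[O-]`.

The left-hand partner is an azide: a chain of three nitrogens, N2, N6 and N7, joined through N2 to the sulfur of a methylsulfonyl group. As drawn, N6 carries the formal plus charge and N7 the formal minus charge, and N2-N6 and N6-N7 are both double bonds. The other partner is an alkene, with C3 double-bonded to C9 and one hydrogen on each carbon. C3 bears a methoxy group, C9 bears a nitro group, and the two groups are drawn trans across the double bond.

The step drawn here, read from left to right, is a 1,3-dipolar cycloaddition of an azide to an alkene.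

Now compare the two sides of the arrow, atom by atom. Two bonds form, N2-C9 and N7-C3. N2, the nitrogen with the sulfonyl group on it, goes to C9, the carbon with the nitro group. N7, the free end of the chain, goes to C3, the carbon with the methoxy group. C9-C3 drops to a single bond, and N2-N6 drops to a single bond. The new ring has five atoms: C3, N7, N6, N2 and C9. The formal charges of the azide chain are gone from the drawing, while the nitro group keeps its own. Both ring carbons, C3 and C9, are drawn as stereocentres.

Now for the calculation. Throughout, the setting, unless another is named: electronic energy, B3LYP-D3(BJ)/def2-SVP, the gas phase, with a barrier measured from the complex of the two partners. The bond orders are of Wiberg's kind, in the IAO basis and the charges are IAO charges.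

Where along the path does the transition state lie? 48% of the stretch of the path in which the bonds change lies before the transition state. Look at the pairs N2 with C9 and N7 with C3 at that place: at 48% of the stretch of the path in which the bonds change, the electronic energy at B3LYP-D3(BJ)/def2-SVP in the gas phase is 31.6 kcal/mol above the complex of the two partners, with N2-C9 at 2.03 Å (bond order 0.40), N7-C3 at 2.01 Å (0.43).

How high is the barrier? The calculation gives a barrier of 31.6 kcal/mol at B3LYP-D3(BJ)/def2-SVP in the gas phase, in electronic energy, above the complex of the two partners. Beside it stands a barrier of 34.6 kcal/mol at ωB97M-V/def2-TZVP//B3LYP-D3(BJ)/def2-SVP in the gas phase, in electronic energy, above the complex of the two partners.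

How far have the two forming bonds come at the transition state? At the transition state the two forming bonds stand, on average, at 42% of their change in bond order; under 40% counts as early and over 60% as late, so it is central; the per cent of the stretch measures something else, the place on the way. The path has a single stage.

Past the transition state, look again at the same four atoms, N2, C9, N7 and C3: at 74% of the stretch of the path in which the bonds change, the electronic energy at B3LYP-D3(BJ)/def2-SVP in the gas phase is 20.8 kcal/mol above the complex of the two partners, with N2-C9 at 1.77 Å (bond order 0.74), N7-C3 at 1.76 Å (0.73).

The point at 74% of that stretch is not the path's end: its energy stands 28.6 kcal/mol above the minimum at the product end of the path. The step has a reaction energy of -7.8 kcal/mol at B3LYP-D3(BJ)/def2-SVP in the gas phase, in electronic energy, between the minima at the two ends of the path. B3LYP-D3(BJ)/def2-SVP puts this step's reaction energy too high: on the same geometries ωB97M-V/def2-TZVP gives -16.3 kcal/mol.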